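`Fc1ccccc1[C@@H:3]([CH3:2])[O:5][CH:8]=[O:9]`

On the left of the arrow one carbon, C3, carries a fluorinated benzene ring, a hydrogen, a methyl group and the single-bonded oxygen of a formate ester: `Fc1ccccc1[C@@H:3]([CH3:2])[O:5][CH:8]=[O:9]>>Fc1ccccc1[CH:3]=[CH2:2].[O:5]=[CH:8][OH:9]`. As drawn, from left to right, this step is an ester pyrolysis (syn elimination of an acid from a carboxylic or carbonic ester). The reactant is the formic acid ester of a secondary benzylic alcohol, and C3 is its stereocentre, drawn with one defined configuration. The fluorine stands on the ring carbon next to the one that bears C3; it lies outside the named atoms, and no bond to it changes. The methyl group consists of C2 and three hydrogens, one of which is named H2. O5 links C3 to C8, the formyl carbon, which bears one hydrogen and the doubly bonded O9. The named atoms thus run as a chain from H2 through C2, C3, O5 and C8 to O9, with the former H2 and O9 as its two ends. No atom in the drawing bears a formal charge, and one neutral molecule gives two neutral molecules. At the saddle point the reacting atoms form a ring of six atoms. H2-C2 breaks and H2-O9 forms, which gives formic acid its hydroxyl group. C3-O5 breaks, O5-C8 rises to a double bond and C8-O9 drops to a single bond, and O5 is then the carbonyl oxygen of formic acid. C2-C3 rises to a double bond: in ortho-fluorostyrene C2 is a methylene end, and C3 bears the ring and one hydrogen and is no longer a stereocentre. Both barriers count from the reactant at its lowest located minimum, at B3LYP-D3(BJ)/def2-SVP in the gas phase, with geometries and harmonic frequencies of that level; in this class one molecule passes through the saddle point. The energy that vibrations keep at absolute zero, the zero-point energy, differs between starting point and saddle point: that difference is added. The barrier goes from 43.5 kcal/mol in electronic energy to 39.0 kcal/mol with zero-point energy: by -4.5 kcal/mol. Four in five of 208 counted reactions of the class show a correction from -5.1 kcal/mol to -4.2 kcal/mol, median -4.7 kcal/mol. Among these reactions a correction of -4.7 kcal/mol brought the electronic barrier to the one with zero-point energy, within a margin of 0.5 kcal/mol, in at least four cases in five. 43.5 kcal/mol less 4.7 kcal/mol leaves 38.8 kcal/mol; computed: 39.0 kcal/mol; the gap, 0.2 kcal/mol, lies inside the margin.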